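A: Start from the drawing, `CC[C@@:1]1(C2CC2)[CH2:5][C:6](=O)[O:9]1>>CC[C:1](C1CC1)=[O:9].O=[C:6]=[CH2:5]`. C1 carries an ethyl group and a cyclopropyl group, and it is bonded to C5 and O9. C5 is a plain methylene beside C6. C6 bears the carbonyl oxygen and closes the four-membered ring through O9.

B: Which bonds change?

A: C5-C1 breaks and O9-C6 breaks. C5-C6 rises to a double bond, and C1-O9 rises to a double bond. The step drawn here, read from left to right, is a [2+2] cycloreversion of a beta-lactone to a ketene and a carbonyl compound.

B: What would someone expect for the climb, with only these structures in hand?

A: The forecaster reasoned that ethyl and cyclopropyl on C1 would stabilise positive character developing there, with cyclopropyl especially good at it. It concluded that the barrier should lie below that of an unsubstituted ring.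

B: And for the products?

A: The forecaster expected energy to come back from opening the four-membered ring. It thought the trade of two sigma bonds for two pi bonds would work against that. It judged that the bare ketene would be a high-energy product. The forecaster concluded that the fragmentation should end uphill.

B: So how high is the climb?

A: What follows is electronic energy at ωB97M-V/def2-TZVP on geometries from B3LYP-D3(BJ)/def2-SVP in the gas phase wherever nothing else is named, with each barrier counted from the reactant at its lowest located minimum. For this step the calculation finds a barrier in electronic energy above the reactant at its lowest located minimum at ωB97M-V/def2-TZVP//B3LYP-D3(BJ)/def2-SVP in the gas phase that comes to 52.9 kcal/mol. As to the climb, the blind forecast of 37.0 kcal/mol for the barrier in electronic energy above the reactant at its lowest located minimum at ωB97M-V/def2-TZVP//B3LYP-D3(BJ)/def2-SVP in the gas phase came out 15.9 kcal/mol too low.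

B: What do other levels make of the same structures?

A: The barrier in electronic energy above the reactant at its lowest located minimum in the gas phase, always with the saddle point and the minima on both sides as optimised at B3LYP-D3(BJ)/def2-SVP, comes to 48.2 kcal/mol at B3LYP-D3(BJ)/def2-SVP, 47.7 kcal/mol at B3LYP-D3(BJ)/6-31G(d), 54.9 kcal/mol at M06-2X/6-31G(d), 57.1 kcal/mol at ωB97X-D/def2-SVP and 52.9 kcal/mol at ωB97M-V/def2-TZVP.

B: And each one against the level that supplied the geometries?

A: Set against B3LYP-D3(BJ)/def2-SVP, B3LYP-D3(BJ)/6-31G(d)//B3LYP-D3(BJ)/def2-SVP moves the barrier, counted from the reactant at its lowest located minimum, by 0.6 kcal/mol, which counts as about the same, both in electronic energy in the gas phase. Next, set against B3LYP-D3(BJ)/def2-SVP, M06-2X/6-31G(d)//B3LYP-D3(BJ)/def2-SVP raises the barrier, counted from the reactant at its lowest located minimum, by 6.7 kcal/mol, both in electronic energy in the gas phase. And set against B3LYP-D3(BJ)/def2-SVP, ωB97X-D/def2-SVP//B3LYP-D3(BJ)/def2-SVP raises the barrier, counted from the reactant at its lowest located minimum, by 8.8 kcal/mol, both in electronic energy in the gas phase.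

B: What does a continuum around the molecule do to the climb?

A: Going from the gas phase to a conductor-like polarizable continuum model of acetonitrile at B3LYP-D3(BJ)/def2-SVP, in electronic energy, moves the barrier, counted from the reactant at its lowest located minimum, by 0.9 kcal/mol, which counts as about the same. With the second model of that solvent, going from the gas phase to the SMD (solvation model based on density) continuum model of acetonitrile at B3LYP-D3(BJ)/def2-SVP, in electronic energy, moves the barrier, counted from the reactant at its lowest located minimum, by 0.4 kcal/mol, which counts as about the same. The other solvent comes next: going from the gas phase to a conductor-like polarizable continuum model of toluene at B3LYP-D3(BJ)/def2-SVP, in electronic energy, moves the barrier, counted from the reactant at its lowest located minimum, by 0.4 kcal/mol, which counts as about the same. Finally, going from the gas phase to the SMD (solvation model based on density) continuum model of toluene at B3LYP-D3(BJ)/def2-SVP, in electronic energy, moves the barrier, counted from the reactant at its lowest located minimum, by 0.0 kcal/mol, which counts as about the same.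

B: Where does the step lead?

A: The calculation arrives at a 22.7 kcal/mol reaction energy in electronic energy between the minima at the two ends of the path at ωB97M-V/def2-TZVP//B3LYP-D3(BJ)/def2-SVP in the gas phase. Beside it stands a 20.3 kcal/mol reaction energy in electronic energy between the minima at the two ends of the path at B3LYP-D3(BJ)/def2-SVP in the gas phase. The remaining figure is a 26.2 kcal/mol reaction energy in electronic energy between the separate, relaxed molecules of the two sides at ωB97M-V/def2-TZVP//B3LYP-D3(BJ)/def2-SVP in the gas phase. The blind forecast of 6.0 kcal/mol for the reaction energy in electronic energy between the separate, relaxed molecules of the two sides at ωB97M-V/def2-TZVP//B3LYP-D3(BJ)/def2-SVP in the gas phase came out 20.2 kcal/mol too low.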